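Look at what sits on the reacting atoms of `Br[C:7]([CH:5]=[CH2:8])=[CH2:6].O=C1C=C(Br)C(=O)[CH:3]=[CH:1]1>>O=C1C=C(Br)C(=O)[C@@H:3]2[CH2:8][CH:5]=[C:7](Br)[CH2:6][C@H:1]12`. In the open-chain molecule, bromine sits on C7, an inner carbon of the diene, and the two ends, C6 and C8, carry only hydrogen. In the ring molecule, C1 and C3 each carry one hydrogen and each is bonded to a carbonyl carbon; the ring's bromine sits on the other carbon-carbon double bond. Which bonds must change? C8-C3 and C6-C1 are the new bonds, so two bonds form and a new six-membered ring closes. C5-C7 rises to a double bond, while C8-C5, C7-C6 and C3-C1 each drop to a single bond.

The step drawn here, read from left to right, is a Diels-Alder reaction.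

How high should the barrier be? The forecaster reasoned that the C1-C3 double bond would be strongly electron-poor because of its conjugation to the carbonyl groups. The forecaster reasoned that the bromine on C7 would perturb the diene only mildly. It expected a barrier well below that of a plain alkene with butadiene, even with a price for bringing the diene into its planar cisoid form. The forecaster assumed, probably wrongly, that the bromine on C7 would raise that price slightly; a single substituent on an inner carbon of a diene usually lowers it or barely changes it. And the overall energy? The forecaster reasoned that trading two carbon-carbon pi bonds for two sigma bonds should be strongly exothermic. It expected the lost conjugation at the carbonyl groups and the new fused ring system to offset some of that gain.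

Now for numbers, with the convention at the start: the level is ωB97M-V/def2-TZVP//B3LYP-D3(BJ)/def2-SVP in the gas phase, the energies are given in electronic energy and a barrier is counted from the separated molecules, unless something else is named. The calculation gives a 12.7 kcal/mol barrier above the separated molecules, in electronic energy at ωB97M-V/def2-TZVP//B3LYP-D3(BJ)/def2-SVP in the gas phase. The blind forecast of 18.0 kcal/mol for the barrier in electronic energy above the separated molecules at ωB97M-V/def2-TZVP//B3LYP-D3(BJ)/def2-SVP in the gas phase was 5.3 kcal/mol too high.

Now change the kind of energy. With zero-point energy in the count, you get a 14.3 kcal/mol barrier above the separated molecules, in electronic energy with zero-point energy at ωB97M-V/def2-TZVP//B3LYP-D3(BJ)/def2-SVP in the gas phase. The enthalpy of activation is the heat that must go in, at constant pressure and a given temperature, to bring the reactants up to the saddle point. Next comes a 13.7 kcal/mol barrier above the separated molecules, in enthalpy at ωB97M-V/def2-TZVP//B3LYP-D3(BJ)/def2-SVP in the gas phase. Turn to free energy and you reach a 28.1 kcal/mol barrier above the separated molecules, in free energy (harmonic, 1 atm) at ωB97M-V/def2-TZVP//B3LYP-D3(BJ)/def2-SVP in the gas phase. Seen as a shift, the barrier, counted from the separated molecules, rises by 15.4 kcal/mol when free energy (harmonic, 1 atm) takes the place of electronic energy at B3LYP-D3(BJ)/def2-SVP in the gas phase. With the low modes treated apart, you arrive at a 29.0 kcal/mol barrier above the separated molecules, in free energy (low modes after Grimme, 1 atm) at ωB97M-V/def2-TZVP//B3LYP-D3(BJ)/def2-SVP in the gas phase. What about the standard state? Going over to the other one gives a 26.2 kcal/mol barrier above the separated molecules, in free energy (harmonic, 1 M) at ωB97M-V/def2-TZVP//B3LYP-D3(BJ)/def2-SVP in the gas phase. With both changes made, you have a 27.1 kcal/mol barrier above the separated molecules, in free energy (low modes after Grimme, 1 M) at ωB97M-V/def2-TZVP//B3LYP-D3(BJ)/def2-SVP in the gas phase.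

Keep the geometries and change the level. With the saddle point and the minima on both sides kept as optimised at B3LYP-D3(BJ)/def2-SVP, the barrier in electronic energy above the separated molecules in the gas phase comes to 5.6 kcal/mol at B3LYP-D3(BJ)/def2-SVP, 9.1 kcal/mol at M06-2X/6-31G(d), 6.9 kcal/mol at PBE0-D3(BJ)/def2-TZVP and 12.7 kcal/mol at ωB97M-V/def2-TZVP. How do the other two stand against the level of the geometry? With B3LYP-D3(BJ)/def2-SVP as the reference, M06-2X/6-31G(d)//B3LYP-D3(BJ)/def2-SVP gives a barrier, counted from the separated molecules, that is 3.5 kcal/mol higher, in electronic energy in the gas phase. With B3LYP-D3(BJ)/def2-SVP as the reference, PBE0-D3(BJ)/def2-TZVP//B3LYP-D3(BJ)/def2-SVP gives a barrier, counted from the separated molecules, that is 1.3 kcal/mol higher, in electronic energy in the gas phase.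

Does a surrounding continuum matter? Start with toluene: at B3LYP-D3(BJ)/def2-SVP, in electronic energy, a conductor-like polarizable continuum model of toluene in place of the gas phase moves the barrier, counted from the separated molecules, by 0.7 kcal/mol: the two values count as about the same; at B3LYP-D3(BJ)/def2-SVP, in electronic energy, the SMD (solvation model based on density) continuum model of toluene in place of the gas phase moves the barrier, counted from the separated molecules, by 0.1 kcal/mol: the two values count as about the same. Then acetonitrile: at B3LYP-D3(BJ)/def2-SVP, in electronic energy, a conductor-like polarizable continuum model of acetonitrile in place of the gas phase lowers the barrier, counted from the separated molecules, by 1.4 kcal/mol; at B3LYP-D3(BJ)/def2-SVP, in electronic energy, the SMD (solvation model based on density) continuum model of acetonitrile in place of the gas phase lowers the barrier, counted from the separated molecules, by 1.3 kcal/mol.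

Where does the step lead? The step delivers a reaction energy that comes to -35.7 kcal/mol between the minima at the two ends of the path, in electronic energy at ωB97M-V/def2-TZVP//B3LYP-D3(BJ)/def2-SVP in the gas phase. The geometry's own level shows a reaction energy that comes to -31.9 kcal/mol between the minima at the two ends of the path, in electronic energy at B3LYP-D3(BJ)/def2-SVP in the gas phase. The calculation also holds a reaction energy that comes to -46.0 kcal/mol between the separate, relaxed molecules of the two sides, in electronic energy at ωB97M-V/def2-TZVP//B3LYP-D3(BJ)/def2-SVP in the gas phase. The blind forecast of -32.0 kcal/mol for the reaction energy in electronic energy between the separate, relaxed molecules of the two sides at ωB97M-V/def2-TZVP//B3LYP-D3(BJ)/def2-SVP in the gas phase was 14.0 kcal/mol too high.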